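Bonds to make and break, reading `C/[N:2]=[C:4](\c1ccc(Br)cc1)[O:7][c:6]1ccccc1>>C[N:2]([C:4](c1ccc(Br)cc1)=[O:7])[c:6]1ccccc1` from left to right: C6-N2 forms, C6-O7 breaks. As drawn, from left to right, this step is a Chapman rearrangement.

Now the account, atom by atom, so I can redraw this later without help. The left-hand molecule is an aryl imidate, neutral as drawn, and it stands alone: no partner, no reagent. Its central carbon is C4. C4 carries three things: a double bond to N2, a single bond to O7, and a para-bromophenyl group. N2 has a methyl group as its only other substituent. O7 links C4 to C6, and C6 is a ring carbon of a phenyl group. So the chain N2, C4, O7 is the backbone, with the phenyl group hanging from its oxygen end.

The right-hand molecule is a tertiary amide, also neutral, and made of the same atoms, so the two are isomers. N2 now bears three carbons: the methyl carbon, C4 and C6. C4 still holds the para-bromophenyl group. O7 is now the carbonyl oxygen, with C4 as its only neighbour. The phenyl group has moved from the oxygen end of the chain to the nitrogen end.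

Two further bonds change order in the drawing. O7-C4 rises to a double bond. C4-N2 drops to a single bond. So the double bond moves from between C4 and N2 to between C4 and O7, the opposite way to the phenyl group, and all of this belongs to the same step.

What stands on or next to the reacting atoms, as drawn: a methyl group on N2, and the para-bromophenyl group on C4, with the bromine on the ring carbon opposite the point of attachment. The phenyl ring holding C6 has no substituent, and none of C6, N2, C4 or O7 bears a hydrogen. Four atoms, then, carry the whole change: C6, N2, C4 and O7.

At B3LYP-D3(BJ)/def2-SVP in the gas phase: electronic energies, counted from the minimum at the reactant end of the path; a bond's progress is the share made of its change in Wiberg bond order between the path's two ends. 39.7 kcal/mol up to the saddle point, -17.6 kcal/mol from end to end of the path. The saddle point in numbers: C6-N2 1.82 Å (bond order 0.51) and C6-O7 1.69 Å (bond order 0.58). 46%: so far, on the mean, the two forming and breaking bonds have come at the saddle point; over 111 steps of the class, computed alike, the median is 46%, and the middle eight tenths run from 45% to 47%: this step lies at that median. Up to a reaction energy of -18.7 kcal/mol, their median, these steps make up the more downhill half, with saddle points at a median of 46%; the other half at 46%: within a point of each other: in this class the two halves do not part; this step is of the less downhill half. Three classes computed alike, in the order of their median reaction energies, each with that median and with the median of how far the bonds have come at its saddle points: a diimide reduction of an alkyne, 68 steps: -89.5 kcal/mol, 15%; this step's class, 111 steps: -18.7 kcal/mol, 46%; a [1,7]-sigmatropic hydrogen shift, 167 steps: -1.8 kcal/mol, 49%. In this step's class the bonds have come within one point of the class's median in eight of ten or more of the steps: so much to allow for on a next step of the class.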